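`Br[C:6]([CH:3]=[CH2:5])=[CH2:9].C/[CH:1]=[CH:2]/C=O`

Ring first: at the saddle point the reacting atoms form a ring of six, C1, C2, C5, C3, C6 and C9, and the step as drawn is `Br[C:6]([CH:3]=[CH2:5])=[CH2:9].C/[CH:1]=[CH:2]/C=O>>C[C@H:1]1[CH2:9][C:6](Br)=[CH:3][CH2:5][C@@H:2]1C=O`. As drawn, from left to right, this step is a Diels-Alder reaction.

Reading the drawing: `[CH2:5]=[CH:3][C:6](=[CH2:9])Br` carries the bromine on C6, and its two methylene ends are C5 and C9. `C/[CH:1]=[CH:2]/C=O` has the methyl group on C1 and the formyl group on C2. The new bonds are C5-C2 and C9-C1. C3-C6 rises to a double bond. C5-C3 drops to a single bond, C6-C9 drops to a single bond, and C2-C1 drops to a single bond. The saddle point is endo, with the formyl C=O s-cis to the reacting C2-C1 double bond.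

The saddle point and the minima on both sides were optimised at B3LYP-D3(BJ)/def2-SVP. Every other level in these notes is a single point on those geometries. Open questions for later me: how high is the barrier at the geometry's own level, what does each single-point level give for it, and how large is each shift against the geometry's own level? And what does the reaction energy come to at each level?

Here the level is B3LYP-D3(BJ)/def2-SVP in the gas phase, energies are told in electronic energy and a barrier is measured from the separated molecules, save where something else is named.

So, how high is the saddle point? The optimised structures themselves give a barrier that comes to 12.5 kcal/mol above the separated molecules, in electronic energy at B3LYP-D3(BJ)/def2-SVP in the gas phase. The first single point comes with a barrier that comes to 22.8 kcal/mol above the separated molecules, in electronic energy at B3LYP/def2-SVP//B3LYP-D3(BJ)/def2-SVP in the gas phase. Next comes a barrier that comes to 10.9 kcal/mol above the separated molecules, in electronic energy at PBE0-D3(BJ)/def2-SVP//B3LYP-D3(BJ)/def2-SVP in the gas phase. The calculation then has a barrier that comes to 16.3 kcal/mol above the separated molecules, in electronic energy at ωB97X-D/def2-SVP//B3LYP-D3(BJ)/def2-SVP in the gas phase. Two single points remain, and they share a functional and differ in basis set. The first of these carries a barrier that comes to 14.9 kcal/mol above the separated molecules, in electronic energy at M06-2X/6-31G(d)//B3LYP-D3(BJ)/def2-SVP in the gas phase. The second carries a barrier that comes to 18.7 kcal/mol above the separated molecules, in electronic energy at M06-2X/def2-TZVP//B3LYP-D3(BJ)/def2-SVP in the gas phase.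

Now the reaction energies, in the same order of levels. The optimised minima come with a -42.9 kcal/mol reaction energy between the separate, relaxed molecules of the two sides, in electronic energy at B3LYP-D3(BJ)/def2-SVP in the gas phase. The first single point has a -33.8 kcal/mol reaction energy between the separate, relaxed molecules of the two sides, in electronic energy at B3LYP/def2-SVP//B3LYP-D3(BJ)/def2-SVP in the gas phase. Next comes a -53.2 kcal/mol reaction energy between the separate, relaxed molecules of the two sides, in electronic energy at PBE0-D3(BJ)/def2-SVP//B3LYP-D3(BJ)/def2-SVP in the gas phase. Then the calculation has a -51.3 kcal/mol reaction energy between the separate, relaxed molecules of the two sides, in electronic energy at ωB97X-D/def2-SVP//B3LYP-D3(BJ)/def2-SVP in the gas phase. The first of the remaining pair has a -49.3 kcal/mol reaction energy between the separate, relaxed molecules of the two sides, in electronic energy at M06-2X/6-31G(d)//B3LYP-D3(BJ)/def2-SVP in the gas phase. The second of the pair has a -42.0 kcal/mol reaction energy between the separate, relaxed molecules of the two sides, in electronic energy at M06-2X/def2-TZVP//B3LYP-D3(BJ)/def2-SVP in the gas phase.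

Back to the barrier, for the shifts, again level by level. At B3LYP-D3(BJ)/def2-SVP, in electronic energy, the D3(BJ) dispersion term lowers the barrier, counted from the separated molecules, by 10.3 kcal/mol. Then, in electronic energy in the gas phase, the change from B3LYP-D3(BJ)/def2-SVP to PBE0-D3(BJ)/def2-SVP//B3LYP-D3(BJ)/def2-SVP lowers the barrier, counted from the separated molecules, by 1.6 kcal/mol. For the next level, in electronic energy in the gas phase, the change from B3LYP-D3(BJ)/def2-SVP to ωB97X-D/def2-SVP//B3LYP-D3(BJ)/def2-SVP raises the barrier, counted from the separated molecules, by 3.8 kcal/mol. That leaves the pair with the shared functional. For the first of them, in electronic energy in the gas phase, the change from B3LYP-D3(BJ)/def2-SVP to M06-2X/6-31G(d)//B3LYP-D3(BJ)/def2-SVP raises the barrier, counted from the separated molecules, by 2.4 kcal/mol. For the second, in electronic energy in the gas phase, the change from B3LYP-D3(BJ)/def2-SVP to M06-2X/def2-TZVP//B3LYP-D3(BJ)/def2-SVP raises the barrier, counted from the separated molecules, by 6.2 kcal/mol.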